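Start with what is drawn. The diene `CC(C)(C)[C:1]([CH:4]=[CH2:9])=[CH2:2]` carries a tert-butyl group on C1, an inner carbon of the four-carbon chain, and both of its ends, C2 and C9, are plain methylene carbons. The partner `O=[N+]([O-])[CH:3]=[CH2:7]` has a nitro group on C3 and a methylene end at C7. In the product `CC(C)(C)[C:1]1=[CH:4][CH2:9][C@@H:3]([N+](=O)[O-])[CH2:7][CH2:2]1` two new bonds appear: C9-C3 forms and C2-C7 forms. C4-C1 rises to a double bond, while C1-C2, C4-C9 and C3-C7 drop to single bonds. A six-membered carbon ring results, with the nitro group and the tert-butyl group on opposite ring positions. The saddle point is the exo one, and its reacting atoms form a ring of six atoms.

The forecaster reasoned that six electrons move in a closed loop, so that no intermediate should appear. It reasoned that the nitro group pulls electron density out of the alkene, and that the alkyl-substituted diene could then donate into it. The parent reaction without any substituents was expected to have a clearly greater barrier, and the forecaster thought that the two groups should pull the value down from there. For the reaction energy the forecaster argued that two pi bonds become two sigma bonds, and it expected only a small loss of conjugation on the way.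

A convention for the energies comes before any number: energies are given in electronic energy at ωB97M-V/def2-TZVP//B3LYP-D3(BJ)/def2-SVP in the gas phase, unless something else is named, and a barrier is counted from the separated molecules. For this saddle point the calculation finds a 13.1 kcal/mol barrier in electronic energy above the separated molecules at ωB97M-V/def2-TZVP//B3LYP-D3(BJ)/def2-SVP in the gas phase. On the height of the climb, the blind forecast of 16.0 kcal/mol for the barrier in electronic energy above the separated molecules at ωB97M-V/def2-TZVP//B3LYP-D3(BJ)/def2-SVP in the gas phase lies 2.9 kcal/mol over the calculated value. The ring closure comes with a -53.9 kcal/mol reaction energy in electronic energy between the separate, relaxed molecules of the two sides at ωB97M-V/def2-TZVP//B3LYP-D3(BJ)/def2-SVP in the gas phase. The blind forecast of -40.0 kcal/mol for the reaction energy in electronic energy between the separate, relaxed molecules of the two sides at ωB97M-V/def2-TZVP//B3LYP-D3(BJ)/def2-SVP in the gas phase lies 13.9 kcal/mol over the calculated value.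

That first barrier is only one way of quoting this saddle point. Zero-point energy is the vibrational energy that a molecule keeps even in its lowest state. With it included, the same step shows a 15.2 kcal/mol barrier in electronic energy with zero-point energy above the separated molecules at ωB97M-V/def2-TZVP//B3LYP-D3(BJ)/def2-SVP in the gas phase. The next kind of energy gives a 14.4 kcal/mol barrier in enthalpy above the separated molecules at ωB97M-V/def2-TZVP//B3LYP-D3(BJ)/def2-SVP in the gas phase. The free energy is the kind a chemist thinks of for rates, and here the computed result is a 28.5 kcal/mol barrier in free energy (harmonic, 1 atm) above the separated molecules at ωB97M-V/def2-TZVP//B3LYP-D3(BJ)/def2-SVP in the gas phase. A different handling of the low modes leads to a 29.1 kcal/mol barrier in free energy (low modes after Grimme, 1 atm) above the separated molecules at ωB97M-V/def2-TZVP//B3LYP-D3(BJ)/def2-SVP in the gas phase. Changing the standard state as well leaves a 27.2 kcal/mol barrier in free energy (low modes after Grimme, 1 M) above the separated molecules at ωB97M-V/def2-TZVP//B3LYP-D3(BJ)/def2-SVP in the gas phase.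

The other choice is the starting point of the count. The two partners can first settle into a complex, and from there the step has a 17.7 kcal/mol barrier in electronic energy above the complex of the two partners at ωB97M-V/def2-TZVP//B3LYP-D3(BJ)/def2-SVP in the gas phase. The free energy from that same starting point comes out as a 22.3 kcal/mol barrier in free energy (harmonic, 1 atm) above the complex of the two partners at ωB97M-V/def2-TZVP//B3LYP-D3(BJ)/def2-SVP in the gas phase. As for the distance between the two zeros, counted from the complex of the two partners the barrier in electronic energy at B3LYP-D3(BJ)/def2-SVP in the gas phase is 6.6 kcal/mol higher than counted from the separated molecules. Keep basis-set superposition in mind: with a double-zeta basis, partners that sit close use each other's basis functions, so the complex and the saddle point both come out a few kcal/mol too low relative to the separated molecules.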